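Given `C1(OCC=C2C1=CO[C@@H](O[C@@H]1O[C@H](CO)[C@@H]([C@@H]([C@H]1O)O)F)[C@@H]2[CH:9]=[CH2:8])=O.c1cc(F)ccc1[C:4]#[N+:6][O-:1]>>C1COC(=O)C2=CO[C@@H](O[C@H]3[C@@H]([C@@H](O)[C@H]([C@@H](CO)O3)F)O)[C@H]([C@H:9]3[CH2:8][C:4](=[N:6][O:1]3)c3ccc(cc3)F)C=12`, the forecaster judged first that the vinyl group was an unactivated alkene. The drawing shows a cycloaddition of a nitrile oxide to a terminal alkene. In the substrate, `[CH2:8]=[CH:9][C@H]1[C@@H](OC=C2C(=O)OCC=C12)O[C@@H]1O[C@H](CO)[C@H](F)[C@H](O)[C@H]1O`, C9 is the vinyl carbon attached to the ring and C8 is its terminal methylene carbon. In the fluorophenyl nitrile oxide, `Fc1ccc([C:4]#[N+:6][O-:1])cc1`, C4 carries the aryl ring, N6 stands between C4 and O1, and O1 bears the formal negative charge. In the product, `O1[C@@H]([C@H](F)[C@@H]([C@@H](O)[C@@H]1O[C@H]1[C@@H](C2C(C(OCC=2)=O)=CO1)[C@@H:9]1[O:1][N:6]=[C:4]([CH2:8]1)c1ccc(cc1)F)O)CO`, C8 is bonded to C4 and C9 is bonded to O1. The new ring in the product has five members and carries the fluorophenyl group. As drawn, C8-C9 becomes a single bond in the product and the triple bond C4-N6 becomes a double bond.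

The forecaster was given the structures, the changing bonds, the method and the questions, but no number. The forecaster reasoned that the alkene was unconjugated because C9 stood on a branched saturated ring carbon. The forecaster expected the neighbouring acetal carbon to add a cost at the oxygen end. The forecaster argued that the acetal and the dienyl lactone framework would slightly reduce the electron density of the alkene. The para fluorine should have little effect on the dipole. The forecaster reasoned that the linear dipole must bend and that the gain from the strong new bonds would come early. The forecaster assumed that the oxygen and the aryl ring of the nitrile oxide would first find attractive contacts elsewhere on the substrate. The forecaster expected part of that attraction to be lost when the dipole moved to the vinyl group, and that loss should raise the barrier. The forecaster pictured both new bonds forming in one step with unequal progress. The forecaster expected C8-C4 to be the shorter contact at the saddle point because C8 was an open terminus. The forecaster expected C9-O1 to be the longer contact because of a more diffuse oxygen end meeting the substituted carbon C9, but was probably mistaken to think that end more diffuse, as oxygen's valence orbitals are more compact than carbon's.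

For the energies, counting starts at the partners' complex, with gas-phase electronic energy. Both geometries and energies were taken from OrbMol v2, which is a neural network potential. The potential was trained to match ωB97M-V/def2-TZVPD. Energies and geometries both carry a correction from a small network taught on similar steps at the potential's target DFT level. The step shows a barrier that comes to 16.8 kcal/mol. The blind forecast of 16.0 kcal/mol for the barrier ended up 0.8 kcal/mol too low. For the step as a whole, the calculation places a -45.7 kcal/mol reaction energy, from one end of the path to the other. A single arrangement and conformer of the partners was followed, and a lower one may exist.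

The bonds themselves come next. Charges and Wiberg bond orders were computed with GFN2-xTB. The saddle point shows a C8-C9 bond order of 1.70 at the saddle, a C4-N6 bond order of 2.06 and an N6-O1 bond order of 1.38. The product structure has C8-C4 at 1.50 Å at the end of the path and C9-O1 measuring 1.45 Å at the product end of the path. The new carbon-carbon contact carries a C8-C4 bond order of 0.26 at the transition state, and the computed saddle point has a C8-C4 distance of 2.18 Å in the transition structure. The guess of 2.22 Å for C8-C4 proved 0.04 Å too long. The new carbon-oxygen contact carries a C9-O1 bond order of 0.19, and the same structure has C9-O1 measuring 2.27 Å at the saddle point. The guess of 2.42 Å for C9-O1 ended up 0.15 Å too long.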